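Let us put the two drawings side by side on the board. On the left we have `O=C[C@H]1C[C@H:7]1[C:5]#[N:3]`, on the right `O=C[C@H]1C[C@H:7]1[N+:3]#[C-:5]`. The molecule is a cyclopropane that carries a formyl group on one ring carbon and a cyano group on the neighbouring ring carbon, C7. In the reactant the cyano group is tied to the ring through its carbon, C5. In the product the same two atoms are turned round, the ring carbon now holds the nitrogen N3, and the drawing puts a formal positive charge on N3 and a formal negative charge on C5. The formyl group and the ring itself are drawn the same on both sides.

Now we read off the bonds. C7-N3 forms. C7-C5 breaks. The triple bond between C5 and N3 is drawn triple on both sides. The three reacting atoms C7, C5 and N3 make a ring of three atoms at the saddle point, and there is one reactant molecule and one product molecule.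

How high is the climb for such a turn of the group? Before we touch this molecule itself, we look for relatives to lean on, and we need to say what makes them relatives.

The class is defined by the bonds that form and break (C7-N3 forms, and C7-C5 breaks), by one reactant molecule and by the data set of Grambow, Pattanaik and Green, computed anew at B3LYP-D3(BJ)/def2-SVP; nothing else is shared by rule. The numbers of the class are counted over 49 of the reactions of this class from the data set of Grambow, Pattanaik and Green that we have computed anew, drawn by lot, each with a path of our own that joins its two ends.

One convention for the board: energies are given in electronic energy at ωB97M-V/def2-TZVP//B3LYP-D3(BJ)/def2-SVP in the gas phase, unless something else is named, and a barrier is counted from the minimum at the reactant end of the path. With that settled, the anchor we write on the board is a median barrier of the class of 58.4 kcal/mol in electronic energy above the minimum at the reactant end of the path. To see the spread around it, we add a 10th-percentile barrier of the class of 50.4 kcal/mol and a 90th-percentile barrier of the class of 62.9 kcal/mol. For the energy change from end to end, the same set has a median reaction energy of the class of 20.3 kcal/mol in electronic energy.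

What does this say for our own molecule? Here the class card's estimate of 58.4 kcal/mol for the barrier in electronic energy above the minimum at the reactant end of the path at ωB97M-V/def2-TZVP//B3LYP-D3(BJ)/def2-SVP in the gas phase, made without this reaction, came out 3.0 kcal/mol too low. How trustworthy is this way of estimating over the whole set? The count comes out as a mean absolute error of 6.3 kcal/mol for the card's own estimate of the barrier in electronic energy (the median of the other members), each member left out in turn.

Now the molecule's own numbers. For our cyclopropane the calculation finds a 61.4 kcal/mol barrier in electronic energy above the minimum at the reactant end of the path at ωB97M-V/def2-TZVP//B3LYP-D3(BJ)/def2-SVP in the gas phase. From one end of the path to the other we have a reaction energy of 21.5 kcal/mol in electronic energy between the minima at the two ends of the path at ωB97M-V/def2-TZVP//B3LYP-D3(BJ)/def2-SVP in the gas phase. As for where the saddle point lies along the path, this is a central transition state.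

That leaves the geometry of the three-atom ring. How long are the two changing bonds at the top? At the long end of the set we find a 90th-percentile C7-N3 length of 2.04 Å at the transition states of the class and a 90th-percentile C7-C5 length of 2.01 Å. For the forming bond, the class card's estimate of 1.85 Å for C7-N3 at the transition state, made without this reaction, came out 0.02 Å too long. For the breaking bond, the class card's estimate of 1.80 Å for C7-C5 at the transition state, made without this reaction, came out 0.10 Å too long. The optimised saddle point of our own reaction has 1.83 Å for C7-N3 and 1.70 Å for C7-C5 at the transition state.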